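`CC(=O)O[C:4](=[CH2:5])[CH-:9][N+:2]#[C:3]C`

The acetoxy group sits on C4, the carbon that carries the methylene end C5 and is also joined to C9. C9 bears the negative charge and is bonded to the positively charged N2. N2 is triple-bonded to C3, which carries a methyl group. The reaction as drawn is `CC(=O)O[C:4](=[CH2:5])[CH-:9][N+:2]#[C:3]C>>CC(=O)O[C:4]1=[CH:9][N:2]=[C:3](C)[CH2:5]1`.

What has to change? C5 and C3 are the two ends of the chain C5, C4, C9, N2, C3. C3-C5 forms, so a ring closes. In the same step, C4-C5 drops to a single bond and C9-C4 rises to a double bond. C3-N2 is drawn triple on the left and double on the right. The product, `CC(=O)OC1=CN=C(C)C1`, holds a five-membered ring.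

The step drawn here, read from left to right, is a 1,5-electrocyclisation of a C-vinyl nitrile ylide.

How high is the climb to the saddle point, and what exactly does that height count? A height needs a convention. Energies are given in electronic energy at ωB97M-V/def2-TZVP//B3LYP-D3(BJ)/def2-SVP in the gas phase, unless something else is named, and a barrier is counted from the reactant at its lowest located minimum. In the calculation, the closure of the ring has an 11.7 kcal/mol barrier in electronic energy above the reactant at its lowest located minimum at ωB97M-V/def2-TZVP//B3LYP-D3(BJ)/def2-SVP in the gas phase.

Does that height stay put once the vibrations of the molecule enter? The zero-point correction brings an 11.4 kcal/mol barrier in electronic energy with zero-point energy above the reactant at its lowest located minimum at ωB97M-V/def2-TZVP//B3LYP-D3(BJ)/def2-SVP in the gas phase. The step on to enthalpy gives a 10.7 kcal/mol barrier in enthalpy above the reactant at its lowest located minimum at ωB97M-V/def2-TZVP//B3LYP-D3(BJ)/def2-SVP in the gas phase.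

What does free energy make of it? Taken for activation, it is the difference between the transition state and the starting point of the count, with the thermal terms included, and it is the quantity that enters the rate of a step. The computed ring closure has a 12.4 kcal/mol barrier in free energy (harmonic, 1 atm) above the reactant at its lowest located minimum at ωB97M-V/def2-TZVP//B3LYP-D3(BJ)/def2-SVP in the gas phase.

Does the treatment of the low modes matter here? Their treatment gives a 12.1 kcal/mol barrier in free energy (low modes after Grimme, 1 atm) above the reactant at its lowest located minimum at ωB97M-V/def2-TZVP//B3LYP-D3(BJ)/def2-SVP in the gas phase.

And the standard state? The change of standard state gives a 12.4 kcal/mol barrier in free energy (harmonic, 1 M) above the reactant at its lowest located minimum at ωB97M-V/def2-TZVP//B3LYP-D3(BJ)/def2-SVP in the gas phase. With the low modes treated as well, it gives a 12.1 kcal/mol barrier in free energy (low modes after Grimme, 1 M) above the reactant at its lowest located minimum at ωB97M-V/def2-TZVP//B3LYP-D3(BJ)/def2-SVP in the gas phase.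

From where is all this counted? So far the count has started at the zero that the convention names. The path also has a minimum of its own at its reactant end, and this is a second starting point. The same saddle point then has a 9.9 kcal/mol barrier in electronic energy above the minimum at the reactant end of the path at ωB97M-V/def2-TZVP//B3LYP-D3(BJ)/def2-SVP in the gas phase.

Where does the step lead?

The closure has a reaction energy in electronic energy between the minima at the two ends of the path at ωB97M-V/def2-TZVP//B3LYP-D3(BJ)/def2-SVP in the gas phase that comes to -49.9 kcal/mol.

It also has a reaction energy in electronic energy between the minima at the two ends of the path at B3LYP-D3(BJ)/def2-SVP in the gas phase that comes to -41.5 kcal/mol.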